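`CC(C)(C)c1ccc[n:2][c:3]1[N:5]=[N+:4]=[N-:1]`

On the pyridine ring of the starting material, C3 carries the azide group and stands directly beside the ring nitrogen N2. The ring carbon on the other side of C3 carries a tert-butyl group. Along the azide, N5 is attached to C3, N4 is the middle nitrogen and N1 is the end nitrogen. The step as drawn is `CC(C)(C)c1ccc[n:2][c:3]1[N:5]=[N+:4]=[N-:1]>>CC(C)(C)c1ccc[n:2]2[c:3]1[n:5][n:4][n:1]2`.

The step drawn here, read from left to right, is an azide-tetrazole ring closure.

The end of the azide reaches back to the ring nitrogen, and N2-N1 forms. Both sides hold the same atoms, and no nitrogen leaves. The product has a five-membered ring of four nitrogens and one carbon fused onto the pyridine, and the tert-butyl group stays as drawn.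

The saddle point and the minima on both sides were optimised at B3LYP-D3(BJ)/def2-SVP, and every other level used here is a single point on those geometries. A synthetic chemist reading such a result has plain questions. How high is the barrier to this closure? How far does that number differ from one level to another? And what separates the azide from the fused ring at each level?

Unless something else is named, an energy here is an electronic energy at B3LYP-D3(BJ)/def2-SVP in the gas phase, and a barrier is counted from the reactant at its lowest located minimum. The geometry's own level gives a barrier of 18.3 kcal/mol in electronic energy above the reactant at its lowest located minimum at B3LYP-D3(BJ)/def2-SVP in the gas phase. With a new basis set on the same functional, the calculation on those geometries returns a barrier of 18.5 kcal/mol in electronic energy above the reactant at its lowest located minimum at B3LYP-D3(BJ)/def2-TZVP//B3LYP-D3(BJ)/def2-SVP in the gas phase. Changing functional and basis set at once, the next level on the same geometries comes to a barrier of 20.7 kcal/mol in electronic energy above the reactant at its lowest located minimum at M06-2X/6-311+G(d,p)//B3LYP-D3(BJ)/def2-SVP in the gas phase. The remaining level brings a barrier of 20.0 kcal/mol in electronic energy above the reactant at its lowest located minimum at ωB97X-D/def2-TZVP//B3LYP-D3(BJ)/def2-SVP in the gas phase.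

Now the two ends of the step, taken in the same order. The calculation has a reaction energy in electronic energy between the separate, relaxed molecules of the two sides at B3LYP-D3(BJ)/def2-SVP in the gas phase that comes to -3.0 kcal/mol. The new basis set brings a reaction energy in electronic energy between the separate, relaxed molecules of the two sides at B3LYP-D3(BJ)/def2-TZVP//B3LYP-D3(BJ)/def2-SVP in the gas phase that comes to -2.9 kcal/mol. Next comes a reaction energy in electronic energy between the separate, relaxed molecules of the two sides at M06-2X/6-311+G(d,p)//B3LYP-D3(BJ)/def2-SVP in the gas phase that comes to -6.9 kcal/mol. The remaining level leaves a reaction energy in electronic energy between the separate, relaxed molecules of the two sides at ωB97X-D/def2-TZVP//B3LYP-D3(BJ)/def2-SVP in the gas phase that comes to -7.6 kcal/mol.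

Back to the barrier, and to the distance between each of the other levels and the geometry's own level. How large is the step to the new basis set? Going from B3LYP-D3(BJ)/def2-SVP to B3LYP-D3(BJ)/def2-TZVP//B3LYP-D3(BJ)/def2-SVP, in electronic energy in the gas phase, moves the barrier, counted from the reactant at its lowest located minimum, by 0.2 kcal/mol, which counts as about the same. Turn to the next level: going from B3LYP-D3(BJ)/def2-SVP to M06-2X/6-311+G(d,p)//B3LYP-D3(BJ)/def2-SVP, in electronic energy in the gas phase, raises the barrier, counted from the reactant at its lowest located minimum, by 2.4 kcal/mol. And for the remaining level, going from B3LYP-D3(BJ)/def2-SVP to ωB97X-D/def2-TZVP//B3LYP-D3(BJ)/def2-SVP, in electronic energy in the gas phase, raises the barrier, counted from the reactant at its lowest located minimum, by 1.7 kcal/mol.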